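Question: for the reaction `FC(F)(F)[C:1]#[N+:3][O-:8].C/[CH:6]=[CH:2]/c1ccncc1>>C[C@H:6]1[C:1](C(F)(F)F)=[N:3][O:8][C@@H:2]1c1ccncc1`, trace the path from the two reactants to the ring and state where the transition state lies and how the new bonds change.

Answer: Two bonds have to be made, C1-C6 and O8-C2. As drawn, no bond has to be broken outright: C6-C2 drops to a single bond, and C1-N3, drawn triple on the left, is drawn double on the right.

In `[O-:8][N+:3]#[C:1]C(F)(F)F`, C1 carries the trifluoromethyl group and N3 stands between C1 and O8, with a formal positive charge on N3 and a formal negative charge on O8. In `C/[CH:6]=[CH:2]/c1ccncc1`, C6 bears the methyl group and C2 bears the pyridine ring. The new bonds link C1 to C6 and O8 to C2, so the carbon with the trifluoromethyl group ends up joined to the carbon with the methyl group, and the oxygen to the carbon with the pyridine ring. The ring of `C[C@H:6]1[C:1](C(F)(F)F)=[N:3][O:8][C@@H:2]1c1ccncc1` holds five atoms: C6, C1, N3, O8 and C2. The formal charges are gone from the drawing, and C6 and C2 are now stereocentres.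

As drawn, from left to right, this step is a 1,3-dipolar cycloaddition of a nitrile oxide to an alkene.

What stays open is the position of the transition state on the path and the sequence of the two new bonds. For the numbers, what follows is electronic energy at B3LYP-D3(BJ)/def2-SVP in the gas phase, with each barrier counted from the complex of the two partners, wherever nothing else is named. Likewise, by bond order is meant the Wiberg bond order in the IAO basis, by charge the IAO charge.

Where does the transition state lie? The transition state lies at 24% of the stretch of the path in which the bonds change. At the saddle point, look at C1, C6, O8 and C2: 24% of the way along the stretch of the path in which the bonds change, the electronic energy at B3LYP-D3(BJ)/def2-SVP in the gas phase lies 12.8 kcal/mol above the complex of the two partners; C1-C6 measures 2.18 Å (bond order 0.30), O8-C2 measures 2.56 Å (0.16). For this step the calculation finds a barrier of 12.8 kcal/mol in electronic energy above the complex of the two partners at B3LYP-D3(BJ)/def2-SVP in the gas phase. Beside it stands a barrier of 16.3 kcal/mol in electronic energy above the complex of the two partners at ωB97M-V/def2-TZVP//B3LYP-D3(BJ)/def2-SVP in the gas phase.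

How far have the bond changes come at the transition state? Judged by how far the bond changes have come at the transition state, 24% on average (under 40% early, over 60% late), the transition state is early; the per cent of the stretch says where it lies on the way, which is another measure. The path runs in one stage.

Do C1-C6 and O8-C2 change together or one after the other? Along the path C1-C6 changes before O8-C2. In figures, C1-C6 reaches half of its change at 35% of the stretch of the path in which the bonds change, and O8-C2 reaches half of its change at 59% of that stretch.

Now look again at C1-C6 and O8-C2: 98% of the way along the stretch of the path in which the bonds change, the electronic energy at B3LYP-D3(BJ)/def2-SVP in the gas phase lies 32.1 kcal/mol below the complex of the two partners; C1-C6 measures 1.53 Å (bond order 0.97), O8-C2 measures 1.61 Å (0.82). From the point at 98% of that stretch the energy has 6.3 kcal/mol yet to fall to the minimum at the product end of the path. The calculation gives a reaction energy of -38.4 kcal/mol in electronic energy between the minima at the two ends of the path at B3LYP-D3(BJ)/def2-SVP in the gas phase. With the geometries unchanged, a better level, ωB97M-V/def2-TZVP, gives this step a reaction energy of -49.0 kcal/mol.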